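Only the drawn structures, the bonds that change, the level and the medium lay in front of the forecaster; no computed number did. The step as drawn is `c1([CH:8]=[O:4])c(O)cc2C[C@@H](OC(c2c1O)=O)C.[OH:3][C:11]([C@@H]1CCC[N:5]1[C:6]1CCOC[CH:10]=1)=O>>C1/[N+:5]([C@@H](CC1)[C:11](=O)[O-:3])=[C:6]1/CCOC[C@H:10]1[C@H:8](c1c(cc2C[C@@H](OC(=O)c2c1O)C)O)[OH:4]`. As drawn, the step is an addition of a proline enamine to an aldehyde.

In the substrate, C8 is the aldehyde carbon, double-bonded to O4 and set on the benzene ring between two hydroxyl groups. In the pyranone proline enamine, N5 is joined to C6, and C6 carries the double bond to C10. The acid group on the five-membered proline ring holds H3 on O3. On the drawings, C8-C10 forms, O4-H3 forms and H3-O3 breaks. C6-C10 and C8-O4 drop to single bonds and N5-C6 becomes double, so the product carries a positive nitrogen and a negative carboxylate oxygen.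

The forecaster reasoned that one cyclic event would join C10 to C8 and that the acid would pass H3 to O4 in it. It reasoned that the two hydroxyl groups would donate electrons into the carbonyl and make C8 less electrophilic. The forecaster argued that charge separation would be costly in the gas phase, so the proton should move early enough to neutralise the alkoxide as the iminium develops. It expected a fairly late carbon-carbon approach at the saddle point. It expected H3-O3 to be stretched clearly beyond a normal hydroxyl length, with H3 shared with O4. For the energy, the forecaster reasoned that loss of low-frequency motions in the tight cyclic transition state would add to the free energy, and that the deactivated aldehyde would raise the barrier as well.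

Now to the calculation. A neural network potential named OrbMol v2 gave energies and structures. From here on, gas-phase free energy (low modes after Grimme, at 298 K and 1 atm) is meant, measured from the complex of both partners.

The addition of C10 to C8 has a barrier that comes to 14.6 kcal/mol. The blind forecast of 14.0 kcal/mol for the barrier lies 0.6 kcal/mol under the calculated value. The step also comes with a reaction energy of 6.8 kcal/mol between the minima at either end. Only one starting arrangement and conformer of the partners was followed.

Next, the geometry of the new carbon-carbon link. The product structure has C8-C10 measuring 1.58 Å in the path's last minimum, and the saddle point has C8-C10 at 1.97 Å at the saddle point. The forecast of 2.02 Å for C8-C10 is 0.05 Å longer than the calculated value.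

A length tells only part of the story at the transition state, so bond orders come in here. The bond orders are of Wiberg's kind, by GFN2-xTB. Around the new link the saddle point has C8-C10 with a bond order of 0.44 at the saddle point, C6-C10 with a bond order of 1.32 and N5-C6 with a bond order of 1.38. The carbonyl and the acid group show C8-O4 with a bond order of 1.35 and O3-C11 with a bond order of 1.23.

That leaves the proton. On the receiving side, the saddle point shows an O4-H3 distance of 1.52 Å at the transition state and O4-H3 with a bond order of 0.14. The product has O4-H3 measuring 1.01 Å at the path's end. On the giving side, the saddle point has H3-O3 with a bond order of 0.70 at the saddle. The reactant has an H3-O3 separation of 0.98 Å at the reactant end of the path, and the saddle point has H3-O3 at 1.03 Å at the transition state. The forecast of 1.15 Å for H3-O3 is 0.12 Å longer than the calculated value. The potential mimics ωB97M-V with def2-TZVPD. To match DFT on similar steps, the energy of the saddle point was lowered by three tenths of a kcal/mol. A hydrogen bond that is not drawn joins a hydroxyl hydrogen of the substrate to O4 at all three points.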